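`CCCc1c[cH:8][cH:3][cH:6][c:5]1[O:1][CH2:10][CH:2]=[CH2:7]`

The reactant is a six-membered aromatic ring with two neighbouring substituents. Ring carbon C5 bears the ether oxygen O1, and O1 bears the allyl chain, joined through its methylene C10 to the central carbon C2 and on to the terminal methylene C7. One ring neighbour of C5 bears a propyl group; the other neighbour, C6, bears a hydrogen.

As drawn, the step is `CCCc1c[cH:8][cH:3][cH:6][c:5]1[O:1][CH2:10][CH:2]=[CH2:7]>>CCCC1=C[CH:8]=[CH:3][C@@H:6]([CH2:7][CH:2]=[CH2:10])[C:5]1=[O:1]`. The step drawn here, read from left to right, is a Claisen-type [3,3]-sigmatropic rearrangement of an allyl vinyl or allyl aryl ether, sulfide or amine.

Reading the two sides, C6-C7 forms and O1-C10 breaks. C5-O1 rises to a double bond, C10-C2 rises to a double bond and C2-C7 drops to a single bond. In the ring of the product, C5 is a carbonyl carbon and C6 bears both its hydrogen and the allyl chain.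

The forecaster expected a path in one stage, through a single transition state in which breaking and forming would be coupled. The forecaster reasoned that the cost of undoing the aromatic ring would make the system wait for the carbon-carbon contact, and it concluded that C6-C7 should change earlier than O1-C10. The transition state should sit near the middle of the path, since a cycle of six atoms would demand both partial bonds at once. The forecaster reasoned that a boat transition state should cost more than a chair one, and it judged that this penalty would raise the barrier above that of a chair path.

Now to the calculation. The setting, unless another is named: electronic energy, B3LYP-D3(BJ)/def2-SVP, the gas phase, with a barrier measured from the minimum at the reactant end of the path. The transition state computed for this step is a boat. Bond orders are Wiberg bond orders in the IAO basis.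

Where do C6-C7 and O1-C10 stand at the start of the stretch? 1% of the way along the stretch of the path in which the bonds change, the electronic energy at B3LYP-D3(BJ)/def2-SVP in the gas phase lies 14.8 kcal/mol above the minimum at the reactant end of the path; C6-C7 measures 2.72 Å (bond order 0.02), O1-C10 measures 1.51 Å (0.87).

Does the path run in one stage or in several? The blind forecast that the path would run in one stage holds: the path runs in one stage.

Where on the path does the transition state lie? 54% of the stretch of the path in which the bonds change lies before the transition state. The blind forecast that the transition state would be central holds: at the transition state the two forming and breaking bonds stand, on average, at 54% of their change in bond order; under 40% counts as early and over 60% as late, so it is central; the per cent of the stretch measures something else, the place on the way.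

Which of C6-C7 and O1-C10 changes sooner? The blind forecast that C6-C7 would change before O1-C10 along the path does not hold: along the path O1-C10 changes before C6-C7. O1-C10 is half changed at 35% of the stretch of the path in which the bonds change, and C6-C7 is half changed at 65% of that stretch.

How high is the transition state? The calculation puts the climb at a barrier of 43.4 kcal/mol at ωB97M-V/def2-TZVP//B3LYP-D3(BJ)/def2-SVP in the gas phase, in electronic energy, above the minimum at the reactant end of the path, and beside it at a barrier of 36.1 kcal/mol at B3LYP-D3(BJ)/def2-SVP in the gas phase, in electronic energy, above the minimum at the reactant end of the path. The blind forecast of 37.0 kcal/mol for the barrier in electronic energy above the minimum at the reactant end of the path at B3LYP-D3(BJ)/def2-SVP in the gas phase came out 0.9 kcal/mol too high, which counts as a hit.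

What has become of C6-C7 and O1-C10 on the far side of the transition state? 98% of the way along the stretch of the path in which the bonds change, the electronic energy at B3LYP-D3(BJ)/def2-SVP in the gas phase lies 22.3 kcal/mol above the minimum at the reactant end of the path; C6-C7 measures 1.69 Å (bond order 0.85), O1-C10 measures 2.57 Å (0.02).

From the point at 98% of that stretch the energy has 11.7 kcal/mol yet to fall to the minimum at the product end of the path. The calculation finds a reaction energy of 10.6 kcal/mol at B3LYP-D3(BJ)/def2-SVP in the gas phase, in electronic energy, between the minima at the two ends of the path.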